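What does it cost to close this ring? The step as drawn is `C([CH:2]=[CH2:4])N(C(c1nc2nc(cc(c2s1)C(F)(F)F)-c1sccc1)=O)c1occ[c:5]1>>s1cccc1-c1cc(c2c(n1)nc(C(N1c3[c:5]([CH2:4][CH:2]C1)cco3)=O)s2)C(F)(F)F`.

In the reactant, C5 is the radical carbon of the furan ring, and it sits next to the ring carbon that carries the amide nitrogen. That nitrogen also bears the allyl group, whose double bond is C2-C4, with C4 as the terminal methylene. The amide carbonyl carries a fused two-ring system, and that system bears a thiophene ring and a trifluoromethyl group. None of these atoms is labelled as reacting.

One bond forms, C4-C5, and none is drawn as breaking. C2-C4 drops to a single bond, and the product has its unpaired electron on C2. The product has a six-membered ring fused to the furan. What happens here is an attack of an aryl radical on an allyl group that closes a six-membered ring.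

How far apart are C4 and C5 at the transition state, and how much has the double bond stretched there? The computation shows a C4-C5 length of 2.34 Å at the transition state and C4-C2 at 1.35 Å at the saddle point. Against that, the allyl double bond shows a C4-C2 distance of 1.32 Å in the path's first minimum. The closed ring has C4-C5 measuring 1.50 Å at the product end of the path and C4-C2 at 1.49 Å at the path's product end.

How high is the climb, and where does the step finish? For the energies, gas-phase electronic energy is meant, counted from the minimum on the reactant side. The neural network potential OrbMol v2 yielded the energies and geometries. The ring closure has a 5.8 kcal/mol barrier. The step comes out with a reaction energy of -42.8 kcal/mol, from the first minimum to the last. One starting conformer underlies the barrier. The potential imitates ωB97M-V with def2-TZVPD.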